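The nitrile imine `C[N-:8][N+:1]#[C:5]C(F)(F)F` carries a trifluoromethyl group on its carbon end, C5, and the nitrile imine `C[N-:8][N+:1]#[C:5]c1ccc(F)cc1` carries a 4-fluorophenyl group on the same atom. Everything else is shared: N8, the other end of the dipole, bears a methyl group, and both dipoles meet the alkyne `C[C:4]#[C:3]Br`, with bromine on C3 and a methyl group on C4. Drawn with labels, the reaction of the trifluoromethyl member is `C[N-:8][N+:1]#[C:5]C(F)(F)F.C[C:4]#[C:3]Br>>C[n:8]1[n:1][c:5](C(F)(F)F)[c:3](Br)[c:4]1C`. Two bonds form, C5-C3 and N8-C4, and the atoms C5, N1, N8, C4 and C3 make up the new five-membered ring. The varied group stands directly on C5, an atom of the new bond C5-C3. In the product it sits next to the bromine on C3.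

The forecaster reasoned that the 4-fluorophenyl ring would stabilise the dipole by conjugation and would lose part of it as C5 bent toward C3. The forecaster expected the trifluoromethyl group to offer no conjugation and to lower both frontier orbitals of the dipole. It reasoned that this dipole would be more electrophilic and less stabilised. It also reasoned that the occupied orbital of the alkyne would interact strongly with the lowered empty orbital and that less distortion would be needed. The forecaster concluded that the trifluoromethyl member would have the lower barrier, and it guessed a definite gap between the two.

Here the level is ωB97M-V/def2-TZVP//B3LYP-D3(BJ)/def2-SVP in the gas phase, energies are told in electronic energy and a barrier is measured from the separated molecules, save where something else is named. The blind forecast that the trifluoromethyl member would have the lower barrier does not hold: the barrier in electronic energy above the separated molecules at ωB97M-V/def2-TZVP//B3LYP-D3(BJ)/def2-SVP in the gas phase for the trifluoromethyl member, 10.8 kcal/mol, is higher than that for the 4-fluorophenyl member, 9.2 kcal/mol. On the size of the gap, the blind forecast of 3.0 kcal/mol for the gap by which the trifluoromethyl member would lie below the other, both barriers taken in electronic energy above the separated molecules at ωB97M-V/def2-TZVP//B3LYP-D3(BJ)/def2-SVP in the gas phase, came out 4.6 kcal/mol too large. The barrier in electronic energy above the separated molecules at ωB97M-V/def2-TZVP//B3LYP-D3(BJ)/def2-SVP in the gas phase of the 4-fluorophenyl member lies 1.6 kcal/mol below that of the trifluoromethyl member.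

Bond orders are Wiberg bond orders in the IAO basis, at B3LYP-D3(BJ)/def2-SVP. The bond to ask about next is C5-C3, the one that starts at the substituted carbon. The calculation finds lengths of 2.35 Å for C5-C3 and 2.50 Å for N8-C4 at the transition state of the trifluoromethyl member, and the saddle point of the other member has lengths of 2.38 Å for C5-C3 and 2.46 Å for N8-C4 at the transition state of the 4-fluorophenyl member. The two members are about the same in the C5-C3 distance and the mean share of their change in bond order that the two forming bonds have made, all at the transition state. The other new bond, N8-C4, joins the methyl-bearing nitrogen to the methyl-bearing alkyne carbon. N8-C4 at the transition state of the 4-fluorophenyl member, 2.46 Å, is shorter than that bond at the transition state of the trifluoromethyl member, 2.50 Å. The evenness of the two new bonds comes next. The synchronicity at the transition state of the trifluoromethyl member, 0.87, is smaller than that at the transition state of the 4-fluorophenyl member, 0.94. Bond by bond, C5-C3 and N8-C4 are about equally far along at the transition state of the trifluoromethyl member, and at the transition state of the 4-fluorophenyl member, C5-C3 and N8-C4 are about equally far along. Along the path, the transition state is early in both members.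

The step ends in the ring products `C[c:4]1[c:3](Br)[c:5](C(F)(F)F)[n:1][n:8]1C` and `C[c:4]1[c:3](Br)[c:5](-c2ccc(F)cc2)[n:1][n:8]1C`, with the bromine still on C3. The reaction energy in electronic energy between the separate, relaxed molecules of the two sides at ωB97M-V/def2-TZVP//B3LYP-D3(BJ)/def2-SVP in the gas phase for the 4-fluorophenyl member, -117.2 kcal/mol, is higher than that for the trifluoromethyl member, -120.6 kcal/mol. With the method of the geometries, the barrier in electronic energy above the separated molecules at B3LYP-D3(BJ)/def2-SVP in the gas phase for the trifluoromethyl member, 6.4 kcal/mol, and that for the 4-fluorophenyl member, 5.6 kcal/mol, are about the same.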